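I look at the drawing first. The step is `c1([c:3]c(CCCC)oc(c1CCCCC)=O)OC[CH:1]=[CH2:2]>>C(CCCC)c1c(=O)oc([c:3]2[CH2:2][CH:1]COc12)CCCC`. C3 is a ring carbon with no substituent, and it carries the unpaired electron. One ring neighbour of C3 bears the butyl group. The other bears the allyloxy oxygen. The pentyl group sits on the next ring carbon beyond that one. C1 and C2 are the alkene carbons of the allyl group, and C2 is the terminal methylene.

As drawn, the step is a closure of a six-membered ring by an aryl radical at an allyl group.

One bond forms: C2-C3. C2-C1 becomes a single bond. In the product the unpaired electron sits on C1.

What should I make of that? The forecaster reasoned that C3 should act like a very reactive in-plane radical. The forecaster argued that trading a weak pi bond for a strong sigma bond should make the step strongly exothermic. The forecaster concluded that the transition state should be early, with a long forming bond. The forecaster reasoned that attack at the unsubstituted terminal carbon should be easy, while the tether should add a cost. It reasoned that the link would have to bring C2 into line with the radical orbital. The forecaster judged that the tether would make the forming bond slightly tighter than in an untethered addition.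

I go to the transition state now. The optimised structure shows C2-C3 at 2.35 Å in the transition state. The product has C2-C3 at 1.51 Å in the path's last minimum. For the forming bond at the transition state, the blind forecast of 2.30 Å for C2-C3 in the transition structure is 0.05 Å shorter than the calculated value.

Next I check the alkene bond. Across the three structures the calculation yields a C2-C1 length of 1.32 Å at the reactant end of the path, C2-C1 measuring 1.34 Å at the saddle and C2-C1 measuring 1.49 Å at the product end of the path.

Now I need the height. For the energies, the scale is gas-phase electronic energy, from the minimum on the reactant side. The coordinates and energies are those of a neural network potential, OrbMol v2. I get a 6.2 kcal/mol barrier. The blind forecast of 8.0 kcal/mol for the barrier lies 1.8 kcal/mol over the calculated value. Last, I note a -40.0 kcal/mol reaction energy, from start to end of the path. One starting conformer lies behind the barrier. The potential aims to copy ωB97M-V/def2-TZVPD.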